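What sits on the reacting atoms of `CS(=O)(=O)/[CH:4]=[CH:5]/[CH:6]=[CH2:2].CO/[CH:7]=[CH:8]/C#N>>CO[C@H:7]1[CH2:2][CH:6]=[CH:5][C@H:4](S(C)(=O)=O)[C@@H:8]1C#N`? A methylsulfonyl group stands on C4, one end of the diene chain. The other end, C2, is a bare methylene end, and C5 and C6 between them carry no group. On the alkene, a methoxy group stands on C7 and a cyano group on C8. Two bonds form, C2-C7 and C4-C8, and a six-membered ring closes. C6-C5 rises to a double bond, while C2-C6, C5-C4 and C7-C8 each drop to a single bond. The step drawn here, read from left to right, is a Diels-Alder reaction.

What might these groups do to the step? The forecaster reasoned that the sulfonyl group drains electron density from the diene. It reasoned that the methoxy and cyano groups leave the alkene only moderately reactive. The forecaster expected a sluggish diene and a partly matched pairing to ease the barrier only somewhat. The forecaster reasoned that two pi bonds turning into two sigma bonds should make the step downhill in electronic energy. It expected lost conjugation in the product to take back some of that energy.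

Before any number comes the setting, unless another is named: electronic energy, ωB97M-V/def2-TZVP//B3LYP-D3(BJ)/def2-SVP, the gas phase, with a barrier measured from the separated molecules. How high is the saddle point, then? The calculation arrives at a barrier of 25.8 kcal/mol above the separated molecules, in electronic energy at ωB97M-V/def2-TZVP//B3LYP-D3(BJ)/def2-SVP in the gas phase. The blind forecast of 22.0 kcal/mol for the barrier in electronic energy above the separated molecules at ωB97M-V/def2-TZVP//B3LYP-D3(BJ)/def2-SVP in the gas phase lies 3.8 kcal/mol under the calculated value.

Is the bare electronic energy enough to quote? Zero-point energy is the vibrational energy that a molecule keeps even in its lowest state. With that term included, the climb comes to a barrier of 27.4 kcal/mol above the separated molecules, in electronic energy with zero-point energy at ωB97M-V/def2-TZVP//B3LYP-D3(BJ)/def2-SVP in the gas phase. Enthalpy comes next, with a barrier of 26.5 kcal/mol above the separated molecules, in enthalpy at ωB97M-V/def2-TZVP//B3LYP-D3(BJ)/def2-SVP in the gas phase. What of free energy? Here the calculation reaches a barrier of 41.3 kcal/mol above the separated molecules, in free energy (harmonic, 1 atm) at ωB97M-V/def2-TZVP//B3LYP-D3(BJ)/def2-SVP in the gas phase. Does the treatment of low modes matter? The answer is a barrier of 41.9 kcal/mol above the separated molecules, in free energy (low modes after Grimme, 1 atm) at ωB97M-V/def2-TZVP//B3LYP-D3(BJ)/def2-SVP in the gas phase. And the standard state? Its change brings a barrier of 39.4 kcal/mol above the separated molecules, in free energy (harmonic, 1 M) at ωB97M-V/def2-TZVP//B3LYP-D3(BJ)/def2-SVP in the gas phase. With both changes in place, the climb stands at a barrier of 40.0 kcal/mol above the separated molecules, in free energy (low modes after Grimme, 1 M) at ωB97M-V/def2-TZVP//B3LYP-D3(BJ)/def2-SVP in the gas phase.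

From where has all this been counted? Another starting point puts the saddle point at a barrier of 30.0 kcal/mol above the complex of the two partners, in electronic energy at ωB97M-V/def2-TZVP//B3LYP-D3(BJ)/def2-SVP in the gas phase. The same start gives a barrier of 33.6 kcal/mol above the complex of the two partners, in free energy (harmonic, 1 M) at ωB97M-V/def2-TZVP//B3LYP-D3(BJ)/def2-SVP in the gas phase.

Where does the step lead? The path ends with a reaction energy of -32.8 kcal/mol between the minima at the two ends of the path, in electronic energy at ωB97M-V/def2-TZVP//B3LYP-D3(BJ)/def2-SVP in the gas phase. The geometry level gives a reaction energy of -29.0 kcal/mol between the minima at the two ends of the path, in electronic energy at B3LYP-D3(BJ)/def2-SVP in the gas phase. The free molecules show a reaction energy of -39.5 kcal/mol between the separate, relaxed molecules of the two sides, in electronic energy at ωB97M-V/def2-TZVP//B3LYP-D3(BJ)/def2-SVP in the gas phase. The blind forecast of -34.0 kcal/mol for the reaction energy in electronic energy between the separate, relaxed molecules of the two sides at ωB97M-V/def2-TZVP//B3LYP-D3(BJ)/def2-SVP in the gas phase lies 5.5 kcal/mol over the calculated value.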